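The bonds that have to be made and broken carry their labels in `C=[CH:4][N:9]=[C:1](C)[CH3:8]>>C=[C:4]=[N+:9]=[C-:1]C.[CH4:8]`: C8-H4 forms, C8-C1 breaks, C4-H4 breaks, and C4-N9 rises to a double bond. A class means here the same pattern of bonds that form, break or change their order, between the same elements; its members are steps of two public data sets, computed anew.

What is the reactant? It is an imine whose nitrogen bears a vinyl group: an open molecule of six heavy atoms, with no ring. N9 stands between two carbons and carries no hydrogen. C4-N9 is drawn as a single bond, and the double bond of the imine joins N9 to C1.

What sits at C4? This carbon carries H4, its one hydrogen, and a double bond to an unlabelled methylene end. That double bond stays as drawn on both sides of the reaction.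

What sits at C1? Besides the double bond to N9, this carbon carries two methyl groups. One of them is the labelled group around C8, which has three hydrogens of its own. The other has no label, and none of its bonds changes.

Where does H4 go? C4 and C8 are not bonded in the reactant: the drawn path between them runs through N9 and C1. H4 leaves C4 and ends on C8, and C8 leaves C1 in the same step. C8 now bears four hydrogens, and this molecule is methane.

What is new in the other product? C4 now bears two double bonds, one to the methylene end and one to N9, and no hydrogen. N9 stands between two double bonds and bears a formal positive charge. C1 bears a formal negative charge and keeps one methyl group.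

Gas phase, electronic energies, barriers from the minimum at the reactant end of the path; the geometries come from B3LYP-D3(BJ)/def2-SVP. The barrier of this step: 89.5 kcal/mol at B3LYP/def2-SVP; 89.8 kcal/mol at B3LYP-D3(BJ)/def2-SVP; the move, +0.3 kcal/mol. Eight of ten of the 79 steps of its class computed alike show a move between -0.6 kcal/mol and +0.7 kcal/mol, with a median of -0.2 kcal/mol: this step lies inside that span. Between B3LYP/def2-SVP and B3LYP-D3(BJ)/def2-SVP the class's median move is small, -0.2 kcal/mol: on a next step of this class computed alike it is the allowance that counts: 0.9 kcal/mol around the barrier at B3LYP/def2-SVP with the median added, as in eight of ten or more of these steps. On this step itself 89.5 kcal/mol with the median added gives 89.3 kcal/mol, 0.5 kcal/mol from the 89.8 kcal/mol at B3LYP-D3(BJ)/def2-SVP: within that allowance; taken as it is, the barrier at B3LYP/def2-SVP misses that at B3LYP-D3(BJ)/def2-SVP by 0.3 kcal/mol; this step is one of the 79 steps counted.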